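How high is the barrier for this ring opening, and which of its numbers do I quote?

Good question, and the drawing comes first: `COC(OC)[C:7]1=[CH:5][C:1](=O)[C@H:8]1C>>COC(OC)/[C:7]([CH:5]=[C:1]=O)=[CH:8]\C`. On the left, a four-membered ring holds a carbonyl group and an alkene. C1 carries the carbonyl oxygen. C8 sits next to it and carries a methyl group and a hydrogen. C7 carries the dimethoxymethyl group, and C5 carries one hydrogen. The C1-C8 bond breaks. C5-C7 drops to a single bond, C1-C5 rises to a double bond and C7-C8 rises to a double bond. On the right, C1 is the central carbon of a ketene, and the methyl group sits on the new alkene carbon C8.

The step drawn here, read from left to right, is an electrocyclic ring opening of a cyclobutenone to a vinylketene.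

Let us first follow a forecaster who saw only the structures. The forecaster reasoned that the ketene would be a high-energy group. It thought the new conjugation would offer modest compensation. A methyl group on the new alkene carbon should help the product side somewhat, and the forecaster judged the acetal on C7 to be roughly neutral. The forecaster concluded that the product would lie above the reactant. For the climb itself, the forecaster argued that the breaking bond would have to stretch considerably before the developing conjugation paid back. It reasoned that a methyl group rotating outward would ease the opening slightly.

Now we can put energies on the step. What follows is electronic energy at ωB97M-V/def2-TZVP on geometries from B3LYP-D3(BJ)/def2-SVP in the gas phase wherever nothing else is named, with each barrier counted from the reactant at its lowest located minimum. Our starting figure is a barrier in electronic energy above the reactant at its lowest located minimum at ωB97M-V/def2-TZVP//B3LYP-D3(BJ)/def2-SVP in the gas phase that comes to 27.9 kcal/mol. The blind forecast of 27.0 kcal/mol for the barrier in electronic energy above the reactant at its lowest located minimum at ωB97M-V/def2-TZVP//B3LYP-D3(BJ)/def2-SVP in the gas phase came out 0.9 kcal/mol too low, which counts as a hit.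

That figure is the first of several for one and the same saddle point. Each further kind of energy keeps the structures and changes what is counted. Zero-point energy enters next, and the calculation has a barrier in electronic energy with zero-point energy above the reactant at its lowest located minimum at ωB97M-V/def2-TZVP//B3LYP-D3(BJ)/def2-SVP in the gas phase that comes to 26.2 kcal/mol. The enthalpy of activation is the heat taken up at constant pressure in going from the reactant to the transition state, with zero-point and thermal motion counted in. For this opening we get a barrier in enthalpy above the reactant at its lowest located minimum at ωB97M-V/def2-TZVP//B3LYP-D3(BJ)/def2-SVP in the gas phase that comes to 26.2 kcal/mol. Free energy is the next kind, and with harmonic vibrations it comes out as a barrier in free energy (harmonic, 1 atm) above the reactant at its lowest located minimum at ωB97M-V/def2-TZVP//B3LYP-D3(BJ)/def2-SVP in the gas phase that comes to 26.2 kcal/mol. Grimme's treatment of the low modes provides a barrier in free energy (low modes after Grimme, 1 atm) above the reactant at its lowest located minimum at ωB97M-V/def2-TZVP//B3LYP-D3(BJ)/def2-SVP in the gas phase that comes to 26.2 kcal/mol. The standard state is the last thing to vary, and the harmonic version then stands at a barrier in free energy (harmonic, 1 M) above the reactant at its lowest located minimum at ωB97M-V/def2-TZVP//B3LYP-D3(BJ)/def2-SVP in the gas phase that comes to 26.2 kcal/mol. Its partner with the low modes after Grimme is a barrier in free energy (low modes after Grimme, 1 M) above the reactant at its lowest located minimum at ωB97M-V/def2-TZVP//B3LYP-D3(BJ)/def2-SVP in the gas phase that comes to 26.2 kcal/mol.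

Now to where the step leads, from ring to open chain. The step has a 0.3 kcal/mol reaction energy in electronic energy between the minima at the two ends of the path at ωB97M-V/def2-TZVP//B3LYP-D3(BJ)/def2-SVP in the gas phase. The path also shows a -2.7 kcal/mol reaction energy in electronic energy between the minima at the two ends of the path at B3LYP-D3(BJ)/def2-SVP in the gas phase. The two sides also have a -0.6 kcal/mol reaction energy in electronic energy between the separate, relaxed molecules of the two sides at ωB97M-V/def2-TZVP//B3LYP-D3(BJ)/def2-SVP in the gas phase. The blind forecast of 4.0 kcal/mol for the reaction energy in electronic energy between the separate, relaxed molecules of the two sides at ωB97M-V/def2-TZVP//B3LYP-D3(BJ)/def2-SVP in the gas phase came out 4.6 kcal/mol too high.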